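Here is today's board: the first reaction, `N[CH:2]1[N:14]=[N:9][O:6][CH2:11]1>>N[CH:2]=[CH2:11].[N+:9](=[N-:14])=[O:6]`, and the second reaction, `[H]/[N:1]=[CH:7]/[N:15](C)[CH:8]=[O:10]>>[O+:10]#[C-:8].C/[N:15]=[CH:7]/[NH2:1]`. Each label belongs to one drawing alone, so keep your finger on the drawing you are reading.

Start with the first reaction. What goes in? One neutral molecule, `N[CH:2]1[CH2:11][O:6][N:9]=[N:14]1`, and it is a ring. Read round it with the labels and you can walk the whole loop: C2 is bonded to N14, N14 is double-bonded to N9, N9 is bonded to O6, O6 is bonded to C11, and C11 is bonded back to C2. That makes a five-membered ring of two carbons, two nitrogens and one oxygen. C2 carries the amino group and one hydrogen, and C11 is a methylene carbon with two hydrogens. Count the bonds to hydrogen off the drawing: one on C2, two on C11, two on the amino nitrogen, five in all.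

Now cut the ring. C2-N14 breaks and C11-O6 breaks, and those two cuts divide the five ring atoms into two fragments: C2 with C11 on one side, and N14, N9 and O6 on the other. On the carbon side, C2-C11 rises to a double bond, and the amino group rides along on C2. The molecule that comes out is `[CH2:11]=[CH:2]N`, an alkene with an amino group on one of its carbons, and C11, which started out bonded to oxygen, ends as its methylene end. On the other side, O6-N9 rises to a double bond, while N9-N14 is drawn double on both sides of the arrow. That fragment comes out as `[N-:14]=[N+:9]=[O:6]`, nitrous oxide, with a positive formal charge on N9 and a negative one on N14. Notice what the drawing lacks: no bond forms between atoms that were apart at the start, and every hydrogen stays on the atom that carried it. At the end the ring is gone, and two molecules stand where one stood. At the saddle point the reacting atoms form a ring of five atoms.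

The level is ωB97M-V/def2-TZVP on geometries from B3LYP-D3(BJ)/def2-SVP in the gas phase throughout; each barrier is counted from the minimum at the reactant end of the path. Temperature 298.15 K; zero-point and thermal terms from a frequency calculation at B3LYP-D3(BJ)/def2-SVP. From electronic energy to free energy, the first reaction's barrier in kcal/mol reads 41.2 (electronic energy), 38.9 (zero-point energy added), 39.2 (enthalpy), 38.7 (free energy, harmonic, 1 atm), 38.6 (free energy, low modes after Grimme, 1 M).

Turn to the second reaction. Here the molecule that goes in, `[H]/[N:1]=[CH:7]/[N:15](C)[CH:8]=[O:10]`, is an open chain, and it is neutral as well. Walk along it: N1 carries one hydrogen and is double-bonded to C7; C7 carries a hydrogen of its own and is single-bonded to N15; N15 carries a methyl group and the formyl group. That formyl group is C8, with H8 on it and a double bond to O10. Count the bonds to hydrogen here as well: one on N1, one on C7, three on the methyl carbon, one on C8, six in all.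

Which bonds change? C8-H8 breaks, N15-C8 breaks, and N1-H8 forms: two bonds break and one forms. Put those three side by side: the formyl carbon parts from N15, and H8 ends up on N1. C8 keeps O10 alone, and C8-O10 rises to a triple bond in `[C-:8]#[O+:10]`, carbon monoxide, with a negative formal charge on C8 and a positive one on O10. In the part that remains, C7-N1 drops to a single bond and N15-C7 rises to a double bond, which moves the double bond from one side of C7 to the other. That remainder comes out as `C/[N:15]=[CH:7]/[NH2:1]`, an amidine: N15 keeps its methyl group, and N1 now bears two hydrogens, its own and the former H8. The chain has become two molecules. Five of the six named atoms form a ring at the saddle point, and a bond that changes lies outside it.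

The barrier of the second reaction, kind by kind, in kcal/mol: 43.3 (electronic energy), 39.2 (with zero-point energy), 39.2 (enthalpy), 39.5 (free energy, harmonic, 1 atm), 39.3 (free energy, low modes after Grimme, 1 M).

Set the two drawings next to each other: in the second reaction a hydrogen is among the atoms whose bonds form or break, in the first reaction none is; both start from one molecule and end as more than one; the two are paired because their electronic barriers lie within 5.0 kcal/mol, their heavy atoms within three, they share no molecule and are not of one class.

Read across them and you find plenty besides. The first reaction takes a ring apart, and the second reaction takes an open chain apart. Each starting molecule contains six atoms other than hydrogen. Each reaction sends out one molecule of two or three atoms carrying a pair of formal charges: nitrous oxide in the first reaction, carbon monoxide in the second. What remains in each case is a molecule with an amino group and a double bond: an alkene in the first reaction, an amidine in the second. Two bonds break in each drawing, and the second reaction forms one as well. The two broken bonds share no atom in the first reaction; in the second they meet at the formyl carbon. Oxygen leaves with nitrogen in the first reaction and with carbon in the second. The methyl group of the second reaction has no counterpart in the first, and it goes through unchanged.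

Moving the standard state from 1 atm to 1 M leaves both free-energy barriers as they are: in each reaction one species goes in and one saddle point comes out. What is left of the last step once the standard state is set aside, -0.1 in the first reaction and -0.2 kcal/mol in the second, is the low modes' treatment after Grimme.

The second reaction's barrier is the higher by 2.1 kcal/mol in electronic energy; in free energy (low modes after Grimme, 1 M) no more than 1.0 kcal/mol lies between the two. Zero-point energy changes the first reaction's barrier less the second's by +1.8, the step to enthalpy by +0.3, the step to free energy by -0.8 and the last step by +0.1 kcal/mol: +1.4 kcal/mol in all, from -2.1 kcal/mol in electronic energy to -0.7 kcal/mol in free energy (low modes after Grimme, 1 M); a plus raises the first reaction's barrier against the second's. The largest of the four parts is that of zero-point energy; among pairs of this kind (a hydrogen at the changing bonds in one reaction alone; both from one molecule to more than one) drawn as this one is, computed alike, in which one step leads at all, it is that step in 81 of every 100; what zero-point energy gives, the step to free energy takes back in part. Zero-point energy shifts the second reaction's barrier by -4.1 and the first reaction's by -2.3 kcal/mol; 1.8 kcal/mol lies between the two steps, and the lower one is the second reaction's.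

In the second reaction as drawn, C8-H8 is the bond from the formyl carbon to its hydrogen, and it sits in the formyl group hanging on N15.

The first reaction has five modes above 2,500 cm-1 in the reactant and five at the saddle point; the second has six and five; in both the first count equals the number of bonds to hydrogen atoms; the second reaction has one such mode fewer at its saddle point and one bond to hydrogen that breaks, C8-H8; the first reaction has none fewer and none that breaks. Part each stretch of a bond to hydrogen off from everything else, and the first reaction's zero-point step has +0.6 from the modes above 2,500 cm-1 and -2.9 kcal/mol from all other modes together, the second's -4.5 and +0.4 kcal/mol: the part of the modes above 2,500 cm-1 is the lower in the second reaction, by 5.1 kcal/mol. Our pair has its moving hydrogen, H8, in the second reaction alone: the zero-point step is the lower where a hydrogen is among the atoms whose bonds form or break, as in 82 of 100 pairs of this kind; here every pair of the kind is counted, whichever step leads, and only the two zero-point steps are compared. In the second reaction one stretch of a bond to hydrogen, a mode above 2,500 cm-1, is there in the reactant and not at the saddle point: that of the bond that breaks; its zero-point energy comes off the barrier; of the 5.1 kcal/mol that the modes above 2,500 cm-1 put between the two zero-point steps, all other modes together take back 3.3 kcal/mol.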